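You ask: across these four alkynes, how does the barrier of the ring closure change, and which other quantity changes along with it?

Start at the one position that varies. Each alkyne has a methylene group on its inner carbon, and on that methylene sits one of four groups: propyl, methoxycarbonyloxy, ethoxy or methoxymethyl. Everything else stays fixed, and the partner of the alkyne is the same ylide in all four reactions. Let us take the propyl member as our drawing, with the reacting atoms labelled: `C/[N+:1]([CH2-:3])=[CH:8]/C.CCCC[C:6]#[CH:4]>>CCCC[C:6]1=[CH:4][CH2:3][N:1](C)[C@@H:8]1C`.

Go through that drawing slowly, one molecule at a time. In the ylide, `C/[N+:1]([CH2-:3])=[CH:8]/C`, the nitrogen N1 carries a positive formal charge and a methyl group. N1 has a double bond to C8 and a single bond to C3. C3 is a methylene end with a negative formal charge, and C8 bears a methyl group and one hydrogen. In the alkyne, `CCCC[C:6]#[CH:4]`, a triple bond joins C6 to C4. C6 bears the chain, and C4 is the terminal carbon with its hydrogen.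

Now look at what has to happen. Two bonds form, C8-C6 and C3-C4, and they form in the same step. At the transition state, the reacting atoms make a ring of five atoms, and this holds in all four members. Here is the product of the propyl member: `CCCC[C:6]1=[CH:4][CH2:3][N:1](C)[C@@H:8]1C`. Its ring holds N1, C3, C4, C6 and C8. Compare the drawn bonds with those of the reactants. C8-N1 drops to a single bond, and C6-C4 is now a double bond where the alkyne had a triple bond. Both formal charges are gone. C6 still holds its chain, and C8 still holds its methyl group, with the two of them now joined to each other.

Next, what differs? Here are the other three alkynes: `[CH:4]#[C:6]COC(=O)OC` for the methoxycarbonyloxy member, `[CH:4]#[C:6]COCC` for the ethoxy member and `[CH:4]#[C:6]CCOC` for the methoxymethyl member. In each of them, the labels of the reacting atoms are the ones you have just met. The varied group always stands one atom away from C6, with the methylene between them, and none of its atoms belongs to the ring that closes.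

The drawings sort the members into two pairs. In the ethoxy and methoxycarbonyloxy members, an oxygen is bonded directly to the methylene. In the ethoxy member that oxygen carries an ethyl group. In the methoxycarbonyloxy member it carries a carbonyl carbon, which in turn bears a methoxy group. In the propyl and methoxymethyl members, a carbon is bonded to the methylene. The propyl chain holds only carbon and hydrogen, while the methoxymethyl member has a second methylene and then an oxygen with its methyl group.

That leaves three questions open. How high is each barrier? Does the reaction energy change along with it? Does the length of a forming bond at the transition state change along with it?

Take the barriers to begin with, and for these energies, unless something else is named, barriers are counted from the separated molecules and given in electronic energy, in the gas phase, at ωB97M-V/def2-TZVP//B3LYP-D3(BJ)/def2-SVP. Across the four alkynes, in rising order of the barrier in electronic energy above the separated molecules at ωB97M-V/def2-TZVP//B3LYP-D3(BJ)/def2-SVP in the gas phase: the methoxycarbonyloxy member, -2.0 kcal/mol; the ethoxy member, 0.6 kcal/mol; the methoxymethyl member, 2.2 kcal/mol, and the propyl member, 2.7 kcal/mol, about the same. The series covers a range of 4.7 kcal/mol between the lowest and the highest value of the barrier in electronic energy above the separated molecules at ωB97M-V/def2-TZVP//B3LYP-D3(BJ)/def2-SVP in the gas phase in the series. Beside that stands a range of 5.1 kcal/mol between the lowest and the highest value of the barrier in electronic energy above the separated molecules at B3LYP-D3(BJ)/def2-SVP in the gas phase in the series.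

Now leave the saddle point aside for a moment and compare only the two sides of the reaction. In rising order of the reaction energy in electronic energy between the separate, relaxed molecules of the two sides at ωB97M-V/def2-TZVP//B3LYP-D3(BJ)/def2-SVP in the gas phase: the methoxycarbonyloxy member, -88.1 kcal/mol; the ethoxy member, -86.2 kcal/mol; the methoxymethyl member, -85.1 kcal/mol, and the propyl member, -84.9 kcal/mol, about the same.

Does the reaction energy go along with the barrier here?

Among the four members, in every pair that differs in both, the lower barrier in electronic energy above the separated molecules at ωB97M-V/def2-TZVP//B3LYP-D3(BJ)/def2-SVP in the gas phase goes with the lower reaction energy between the separate, relaxed molecules of the two sides.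

Let us go back to the saddle point and look at its geometry. Take the forming bond between the carbon with the chain and the carbon with the methyl group. In rising order of the length of C8-C6 at the transition state: the methoxymethyl member, 2.48 Å, and the propyl member, 2.48 Å, about the same; the ethoxy member, 2.52 Å, and the methoxycarbonyloxy member, 2.54 Å, about the same.

And the C8-C6 distance at the transition state: does it go along with the barrier?

Among the four members, in every pair that differs in both, the lower barrier in electronic energy above the separated molecules at ωB97M-V/def2-TZVP//B3LYP-D3(BJ)/def2-SVP in the gas phase goes with the longer C8-C6 distance at the transition state; in one further pair the barrier differs though that distance does not.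

One more measure remains for you, and it concerns the bonds themselves. The bond orders are of Wiberg's kind, in the IAO basis, at B3LYP-D3(BJ)/def2-SVP. Where along the path does the saddle point stand on this measure? The transition state is early in all four members. Here are the averages for the two members with a carbon on the methylene: the two forming bonds have made 21% of their change in bond order on average at the transition state of the propyl member, and the two forming bonds have made 20% of their change in bond order on average at the transition state of the methoxymethyl member. The pair with an oxygen on the methylene comes next: the two forming bonds have made 19% of their change in bond order on average at the transition state of the ethoxy member, and the two forming bonds have made 19% of their change in bond order on average at the transition state of the methoxycarbonyloxy member.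

Does one of the two new bonds run ahead of the other? Look at each bond on its own, taking one member from each pair. C8-C6 has covered 20% of the way to its product bond order at the transition state of the propyl member, and C3-C4 has covered 21% of the way to its product bond order. At the transition state of the propyl member, C3-C4 and C8-C6 are about equally far along. Now the member with the carbonate-like chain drawn above. C8-C6 has covered 17% of the way to its product bond order at the transition state of the methoxycarbonyloxy member, and C3-C4 has covered 20% of the way to its product bond order. At the transition state of the methoxycarbonyloxy member, C3-C4 and C8-C6 are about equally far along. The two remaining members come out in the same terms: C3-C4 and C8-C6 are about equally far along at the transition state of the methoxymethyl member, and C3-C4 and C8-C6 are about equally far along at the transition state of the ethoxy member.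

A last question, then: how evenly do the two bonds change in each member? For the pair with a carbon on the methylene, the calculation finds a synchronicity of 0.97 at the transition state of the propyl member and a synchronicity of 0.96 at the transition state of the methoxymethyl member. For the pair with an oxygen on the methylene, it comes to a synchronicity of 0.92 at the transition state of the ethoxy member and a synchronicity of 0.89 at the transition state of the methoxycarbonyloxy member.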